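What does this azine do with this alkene, and how far does its barrier depend on the method of calculation? Read the groups at the reacting atoms straight off the drawing: `[cH:10]1[cH:5][n:7][n:3][cH:9][n:8]1.CC(C)(C)[CH:1]=[CH2:6]>>CC(C)(C)[C@H:1]1[C@@H:5]2[CH:10]=[N:8][C@@H:9]([N:3]=[N:7]2)[CH2:6]1`. The step drawn here, read from left to right, is a Diels-Alder reaction of an azine with an alkene.

The azine, `[cH:10]1[cH:5][n:7][n:3][cH:9][n:8]1`, is a six-membered ring of three carbons and three nitrogens. The ring runs C10, C5, N7, N3, C9, N8 and closes back on C10. Each of its three carbons carries one hydrogen, and the ring bears no other group. The two ring atoms that react are C5 and C9. Between them stand N7 and N3 on one side of the ring, and C10 and N8 on the other. C5 has a nitrogen and a carbon as ring neighbours, whereas C9 sits between two nitrogens.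

The alkene, `CC(C)(C)[CH:1]=[CH2:6]`, has its tert-butyl group directly on C1, which also carries one hydrogen. C6 is a methylene end with two hydrogens.

Two bonds form: C5-C1 and C9-C6. The carbon with the tert-butyl group therefore joins C5, and the methylene end joins C9. C1-C6 drops to a single bond. Within the azine ring, C5-N7, N3-C9, C10-C5 and C9-N8 each drop to a single bond, and N7-N3 and C10-N8 each rise to a double bond.

The product, `CC(C)(C)[C@H:1]1[C@@H:5]2[CH:10]=[N:8][C@@H:9]([N:3]=[N:7]2)[CH2:6]1`, is a bridged bicycle. C5 and C9, each with its hydrogen, are now linked by three two-atom bridges: C10-N8, N7-N3 and C1-C6. C1, C5 and C9 are drawn as defined stereocentres.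

Barriers from the separated molecules, in electronic energy, in the gas phase, on geometries optimised at B3LYP-D3(BJ)/def2-SVP. 20.4 kcal/mol at M06-2X/def2-TZVP, 20.8 kcal/mol at ωB97M-V/def2-TZVP: this step's barrier moves by +0.4 kcal/mol between the two. Over 221 steps of the class, computed alike, that change has a median of +0.3 kcal/mol; its middle eight tenths run from -0.1 kcal/mol to +0.6 kcal/mol: this step lies inside that span. A small median move, +0.3 kcal/mol: on a next step of this class computed alike allow for 0.4 kcal/mol around the barrier at M06-2X/def2-TZVP with the median added: so near the sum came to the barrier at ωB97M-V/def2-TZVP in eight of ten or more of these steps. This step's own sum, 20.7 kcal/mol, misses its barrier at ωB97M-V/def2-TZVP by 0.1 kcal/mol: within the allowance.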